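Chlorine atoms, an ethyl group and aromatic hydrogens are what stand beside the axis in the pair discussed here. The first is `COc1cc[c:5]([Cl:2])[c:4](-[c:3]2[c:1](Cl)cc3c(N4CCN(C(=O)c5ccc([N+](=O)[O-])o5)CC4)ncnc3[cH:7]2)[cH:6]1`, case A, in which a benzene ring carrying a chlorine and a methoxy group is bonded to the benzene part of a quinazoline; that quinazoline also carries a piperazine on its pyrimidine ring, and the piperazine continues through an amide to a nitrofuran. The second is `C[CH2:9][n:11]1c2cc(O)cc(Cl)c2[cH:14][c:12]1-[c:13]1[c:10]([Cl:15])cc(O)c[c:16]1Cl`, case B, in which an indole with an ethyl group on its ring nitrogen, a hydroxyl group and a chlorine is bonded through C12, the ring carbon next to that nitrogen, to a dichlorinated phenol ring. The step, each time, is a biaryl-type turn through the plane. Alike at the moving part is the bond itself, a single bond between aromatic carbons with flanking atoms on either side of it. Different is one end of that bond: in case A both ends belong to benzene rings, whereas in case B one end belongs to the pyrrole ring of the indole, where the flanking atoms are a nitrogen and a carbon. Both geometries and energies come from OrbMol v2 (a neural network potential).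

The drawing of the first molecule is read outward from the axis. Around C4-C3 of case A, C5 bears a chlorine, C6 bears a hydrogen, C1 bears a chlorine and C7 bears a hydrogen. The methoxy group and the pyrimidine ring lie beyond these flanking atoms, and the amide arm lies far beyond them. Going through the plane brings C5 of case A past C7 and C6 past C1. At the start the angle between the two ring planes of case A is about 75°, at the transition state 2°, at the end about 80°. At the saddle point, where C5 of case A meets C7, Cl2···H7 is down to 2.19 Å. The measure is gas-phase electronic energy, from the starting form. The turn here takes a climb of 18.8 kcal/mol to the saddle point for case A. Each barrier comes from one starting conformer only. End minus start of case A is 0.4 kcal/mol, too little to call one the lower. The potential approximates ωB97M-V with def2-TZVPD.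

The indole compound is read the same way. Of the four atoms beside the axis of case B, N11 bears a methylene carbon, C14 bears a hydrogen, C16 bears a chlorine and C10 bears a chlorine. The terminal methyl of the ethyl group lies one bond further out, and the hydroxyl groups sit on the far sides of their rings. Going through the plane brings N11 of case B past C10 and C14 past C16. The twist about C12-C13 of case B reads 13° at the saddle, against about 80° at the start and about 80° at the end. Where N11 of case B passes C10, the nearest approach is H9···Cl15 at 2.36 Å. Getting across requires a climb of 32.7 kcal/mol to the saddle point for case B. One transition state was found in each molecule, and more may exist. End minus start of case B comes to 0.0 kcal/mol, and the two count as level.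

Which drawing, then, asks for the greater climb, the one with a hydrogen on a flank of each ring or the one with chlorines on both flanks of one ring? The barrier of case B is 13.9 kcal/mol higher than that of case A. Case A carries the quinazoline with its piperazine, amide and nitrofuran, and case B carries the indole with its ethyl, hydroxyl and chlorine substituents. The molecules differ in more than the groups next to the axis.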